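The bonds to deal with stand in this drawing, `CC[N:7]=[N+:1]=[N-:3].Fc1cc(F)cc([C:2]#[CH:9])c1>>CC[n:7]1[n:1][n:3][cH:9][c:2]1-c1cc(F)cc(F)c1`: N7-C2 forms and N3-C9 forms. Nothing is drawn as breaking. The chain N7, N1, N3 stays in one piece and C2 stays joined to C9, so the product holds a ring of five atoms: N7, N1, N3, C9, C2. The ethyl group stays on N7, the difluorophenyl ring stays on C2, and C9 keeps its hydrogen. In the product, then, the ethyl group and the aryl ring end up on neighbouring ring atoms. As drawn, from left to right, this step is a 1,3-dipolar cycloaddition of an azide to an alkyne.

At the saddle point the reacting atoms form a ring of five atoms. That saddle point and the minima on both sides were optimised at B3LYP-D3(BJ)/def2-SVP, for the gas phase. Every other level here is a single point on those structures. For anyone planning around a barrier, two questions are open. How high is it at the level that found the structures? And how far from that value does each of the other levels stand?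

Unless something else is named, barriers are counted from the separated molecules and given in electronic energy, in the gas phase, at B3LYP-D3(BJ)/def2-SVP. On that footing, the calculation puts this step at a barrier of 12.3 kcal/mol at B3LYP-D3(BJ)/def2-SVP in the gas phase, in electronic energy, above the separated molecules. Now the single points, one family of levels after another. The opening pair of single points yields a barrier of 18.8 kcal/mol at B3LYP/6-31G(d)//B3LYP-D3(BJ)/def2-SVP in the gas phase, in electronic energy, above the separated molecules and a barrier of 19.8 kcal/mol at B3LYP/def2-SVP//B3LYP-D3(BJ)/def2-SVP in the gas phase, in electronic energy, above the separated molecules. Putting the dispersion term on the first of those two brings a barrier of 11.3 kcal/mol at B3LYP-D3(BJ)/6-31G(d)//B3LYP-D3(BJ)/def2-SVP in the gas phase, in electronic energy, above the separated molecules. The last two levels belong to a different family, and they come out at a barrier of 16.0 kcal/mol at M06-2X/6-31G(d)//B3LYP-D3(BJ)/def2-SVP in the gas phase, in electronic energy, above the separated molecules and a barrier of 20.5 kcal/mol at M06-2X/def2-TZVP//B3LYP-D3(BJ)/def2-SVP in the gas phase, in electronic energy, above the separated molecules.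

Now the whole step, from starting materials to ring. The level of the structures has a reaction energy of -74.3 kcal/mol at B3LYP-D3(BJ)/def2-SVP in the gas phase, in electronic energy, between the separate, relaxed molecules of the two sides. The opening pair of single points has a reaction energy of -68.3 kcal/mol at B3LYP/6-31G(d)//B3LYP-D3(BJ)/def2-SVP in the gas phase, in electronic energy, between the separate, relaxed molecules of the two sides and a reaction energy of -67.1 kcal/mol at B3LYP/def2-SVP//B3LYP-D3(BJ)/def2-SVP in the gas phase, in electronic energy, between the separate, relaxed molecules of the two sides. The level with the dispersion term on the other basis set has a reaction energy of -75.5 kcal/mol at B3LYP-D3(BJ)/6-31G(d)//B3LYP-D3(BJ)/def2-SVP in the gas phase, in electronic energy, between the separate, relaxed molecules of the two sides. The final pair has a reaction energy of -79.5 kcal/mol at M06-2X/6-31G(d)//B3LYP-D3(BJ)/def2-SVP in the gas phase, in electronic energy, between the separate, relaxed molecules of the two sides and a reaction energy of -71.1 kcal/mol at M06-2X/def2-TZVP//B3LYP-D3(BJ)/def2-SVP in the gas phase, in electronic energy, between the separate, relaxed molecules of the two sides.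

Back to the barrier, and to the distance of each level from the one that found the structures. With B3LYP-D3(BJ)/def2-SVP as the reference, B3LYP/6-31G(d)//B3LYP-D3(BJ)/def2-SVP gives a barrier, counted from the separated molecules, that is 6.5 kcal/mol higher, in electronic energy in the gas phase. The dispersion term has an entry of its own: at B3LYP-D3(BJ)/def2-SVP, in electronic energy, the D3(BJ) dispersion term lowers the barrier, counted from the separated molecules, by 7.5 kcal/mol. Keeping that term and changing the basis set, with B3LYP-D3(BJ)/def2-SVP as the reference, B3LYP-D3(BJ)/6-31G(d)//B3LYP-D3(BJ)/def2-SVP moves the barrier, counted from the separated molecules, by no more than 1.0 kcal/mol, in electronic energy in the gas phase: the two values count as about the same. Moving to the other family, with B3LYP-D3(BJ)/def2-SVP as the reference, M06-2X/6-31G(d)//B3LYP-D3(BJ)/def2-SVP gives a barrier, counted from the separated molecules, that is 3.7 kcal/mol higher, in electronic energy in the gas phase. And for the final level of that family, with B3LYP-D3(BJ)/def2-SVP as the reference, M06-2X/def2-TZVP//B3LYP-D3(BJ)/def2-SVP gives a barrier, counted from the separated molecules, that is 8.2 kcal/mol higher, in electronic energy in the gas phase.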